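`C[C@H]1[C@H](S(C)(=O)=O)[C@:8]2(C)[N:7]=[CH:1][C@H:3]1[N:9]=[N:5]2>>C[C@H]1[C@H](S(C)(=O)=O)[C:8](C)=[N:7][CH:1]=[CH:3]1.[N:9]#[N:5]`

`C[C@@H]1[C@@H](C=O)[C@@:8]2(C)[N:7]=[CH:1][C@@H:3]1[N:9]=[N:5]2>>C[C@@H]1[C@@H](C=O)[C:8](C)=[N:7][CH:1]=[CH:3]1.[N:9]#[N:5]`

As drawn, from left to right, either reaction is a retro-Diels-Alder loss of dinitrogen from the bridged adduct of an azine and an alkene or allene.

One group separates these two drawings: the methylsulfonyl member carries a methylsulfonyl group on the ring carbon where the formyl member carries a formyl group. The rest of the skeleton has the same connections. Each starting molecule is a bridged bicycle with C8 and C3 as its bridgeheads. Three two-atom bridges join them: N5 and N9, linked by a nitrogen-nitrogen double bond; N7 and C1, linked by a carbon-nitrogen double bond; and two saturated carbons. C8 bears a methyl group. Of the two saturated carbons, the one bonded to C3 bears a second methyl group and the one bonded to C8 bears the changed group. That places the group on a carbon next to C8, an atom that loses a bond, while the carbon holding the group keeps all of its bonds. Two bonds break, C8-N5 and N9-C3, and none forms between separate atoms. N5-N9 becomes the triple bond of dinitrogen, C8-N7 rises to a double bond, C3-C1 rises to a double bond, and C1-N7 drops to a single bond. The products are dinitrogen and a six-membered ring containing N7, with the methylsulfonyl or formyl group on the carbon beside C8.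

For either member a barrier is the height above the reactant at its lowest located minimum; which barrier is the lower is said only for gaps over 1.0 kcal/mol; one set of geometries, from B3LYP-D3(BJ)/def2-SVP, serves both kinds of energy, and the harmonic frequencies come from there too; the level B3LYP-D3(BJ)/def2-SVP and the gas phase apply to every barrier here; for the free energies every molecule counts as an ideal gas at 1 atm and 298.15 K.

The barriers in electronic energy are 6.1 kcal/mol for the methylsulfonyl member and 7.3 kcal/mol for the formyl member: the two lie 1.2 kcal/mol apart, and the methylsulfonyl member has the lower barrier.

In free energy the calculation gives 3.8 kcal/mol for the methylsulfonyl member and 5.1 kcal/mol for the formyl member: the methylsulfonyl member has the lower barrier, by 1.3 kcal/mol.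

Going from electronic energy to free energy, the barrier of the methylsulfonyl member moves by -2.3 kcal/mol, that of the formyl member by -2.2 kcal/mol: the gap (the formyl member's barrier less the methylsulfonyl member's) goes from +1.2 kcal/mol to +1.3 kcal/mol and so moves by 0.1 kcal/mol.

Across 416 counted pairs of 385 reactions in this class, a barrier's move has a median size of 2.2 kcal/mol, a gap's move one of 0.1 kcal/mol, and eight of ten gaps move by no more than 0.3 kcal/mol; of the 71 pairs whose gap is called in electronic energy, the order in free energy is the same in 44, the reverse in none and too close to call in 27; the class's count takes in this pair too.

Should a further pair of this class come up, what the gap is in electronic energy serves as the estimate in free energy, and eight of ten stay within 0.3 kcal/mol of that; against a gap's 0.1 kcal/mol, a barrier's own median move is 2.2 kcal/mol: twice as much or more; these numbers leave aside how near the harmonic treatment comes to the truth.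

The gap of this pair moves by 0.1 kcal/mol, which lies within the 0.3 kcal/mol that covers eight cases of ten; the order of the two holds, with the methylsulfonyl member the lower in electronic energy as in free energy.

How often such an estimate holds was counted on some computed cases of the class; for further cases it may hold less often.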